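Start with what sits on the atoms that take part in `O=[S:5]1(=O)[CH2:9][CH:4]=[C:1](c2ccco2)[CH2:8]1>>O=[S:5]=O.c1coc([C:1]([CH:4]=[CH2:9])=[CH2:8])c1`. C1 carries a furyl group, joined through the furan carbon next to the ring oxygen, and C1 has no hydrogen. Its neighbour C4 carries one hydrogen, and these two carbons share the ring double bond. C8 and C9 are methylene carbons, each with two hydrogens, and each is bonded to S5. S5 carries two oxygens, each drawn with a double bond, and its other two bonds go to C8 and C9. The starting material `O=[S:5]1(=O)[CH2:9][CH:4]=[C:1](c2ccco2)[CH2:8]1` is a five-membered ring of S5, C9, C4, C1 and C8, and apart from hydrogen and the two oxygens on sulfur, the furyl group is the one group on that ring. The two sides of the ring differ as drawn: C8 stands next to the carbon with the furyl group, and C9 stands next to C4, the carbon with the hydrogen. On the right of the arrow stand `O=S=O` and `C=CC(=C)c1ccco1`.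

As drawn, from left to right, this step is a cheletropic loss of sulfur dioxide from a 3-sulfolene to a diene.

Now follow the atoms from left to right. C9-S5 breaks, and C8-S5 breaks in the same step. These are the two bonds that break, and S5 departs with both of its oxygens as the small molecule `O=S=O`. The drawn change makes no bond between atoms that were apart in the ring. The four carbons stay linked in the order C9, C4, C1, C8, and one electron pair of the lost bonds stays in that chain, while the other leaves as the lone pair on S5. C9-C4 rises to a double bond. C1-C8 rises to a double bond. C4-C1 drops to a single bond. The ring double bond between C4 and C1 has thus given way to two double bonds at the two ends of an open chain, with the single bond C4-C1 in the middle. In the diene `[CH2:9]=[CH:4][C:1](=[CH2:8])c1ccco1`, the furyl group is still on C1, an inner carbon, right beside the methylene end C8. C4, the other inner carbon, still carries its one hydrogen, and C9 is the second methylene end. The furan ring is drawn the same on both sides of the arrow.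

At B3LYP-D3(BJ)/def2-SVP in the gas phase: electronic energies, counted from the minimum at the reactant end of the path; a bond's progress is the share made of its change in Wiberg bond order between the path's two ends. 19.4 kcal/mol is the barrier, +3.5 kcal/mol the reaction energy. The saddle point has C9-S5 at 2.49 Å (bond order 0.26) and C8-S5 at 2.09 Å (bond order 0.50). On the mean the two breaking bonds have come 51% of their way at the saddle point; the 408 steps of its class computed alike show a median of 54%, eight of ten between 50% and 58%: this step lies at the lower edge of that span. These steps split at their median reaction energy, +1.1 kcal/mol: the half with the lower reaction energies has its saddle points at a median of 54%, the other half at 55%: in this class the two halves do not part clearly; this step is of the half with the higher reaction energies. Three classes, computed alike and ordered by their median reaction energies, each with that median and, behind it, the median of how far the bonds have come at its saddle points: 258 steps of the kind a 1,3-dipolar cycloaddition of an azomethine ylide to an alkene: -43.0 kcal/mol, 27%; 165 steps of the kind a hetero-Diels-Alder reaction of a heterodiene with an alkene: -29.0 kcal/mol, 35%; this step's own class, 408 steps: +1.1 kcal/mol, 54%. With the geometries unchanged, a better level, ωB97M-V/def2-TZVP, gives this step a barrier of 34.3 kcal/mol and a reaction energy of +17.5 kcal/mol. At ωB97M-V/def2-TZVP the median reaction energy for this step's class would be about +14 kcal/mol in place of +1.1 kcal/mol. At ωB97M-V/def2-TZVP the median reaction energy for the 1,3-dipolar cycloaddition of an azomethine ylide to an alkene would be about -52 kcal/mol in place of -43.0 kcal/mol.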